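`C=[C:2](C)[NH2:9].C[C:3](N)=[CH2:4]`

Student: If I put a methyl group on C2 in place of the hydrogen, what happens to the barrier of this four-centre insertion, and what happens to the bonds at the saddle point?

Let us read the drawn structures before anything else. The hydrogen member is `C[C:3](N)=[CH2:4].C=[CH:2][NH2:9]>>C=[CH:2][C:3](C)(N)[CH2:4][NH2:9]`, and the methyl member is `C=[C:2](C)[NH2:9].C[C:3](N)=[CH2:4]>>C=[C:2](C)[C:3](C)(N)[CH2:4][NH2:9]`. In both, one reactant brings the C3-C4 double bond, and C3 carries a methyl group and an amino group. The other reactant brings C2, which is bonded to N9 and is part of a double bond to a methylene end. Between reactants and product, C3-C2 forms, C4-N9 forms, and the bond between C2 and N9 breaks. The four reacting atoms make a ring of four at the transition state. The one group that is changed sits directly on C2, an atom that gains one bond and gives up another.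

What would one say from the structures alone? The forecaster reasoned that a four-membered ring would leave no room for an extra group on one of its corners. It reasoned that a methyl group on C2 would press against the methyl and amino groups on C3, and that the product would suffer in the same manner. The forecaster thought that the methyl group could also donate toward C2 as the bond to N9 loosens, but it judged that this help would be weak. The pressing was expected to count for more.

Now the energies, with their convention stated once: unless something else is named, an energy here is an electronic energy at B3LYP-D3/TZVP in the gas phase, and a barrier is counted from the separate reactants, each as the data set optimised it on its own. The energies are the RGD1 data set's own, at B3LYP-D3/TZVP; the set assigned each saddle point to its reaction with a trained classifier and reports no path followed from any of them at a DFT level; bond orders and charges are ours, at B3LYP-D3(BJ)/def2-SVP on the data set's geometries. For the two members the calculation gives this result: the barrier in electronic energy at B3LYP-D3/TZVP in the gas phase (above the separate reactants, each as the data set optimised it on its own) of the methyl member lies 2.1 kcal/mol above that of the hydrogen member. On which member comes out below the other: the blind forecast that the hydrogen member would have the lower barrier holds: the barrier in electronic energy at B3LYP-D3/TZVP in the gas phase (above the separate reactants, each as the data set optimised it on its own) for the methyl member, 67.1 kcal/mol, is higher than that for the hydrogen member, 65.0 kcal/mol. On the size of the gap: the blind forecast of 2.5 kcal/mol for the gap by which the hydrogen member would lie below the other, both barriers taken in electronic energy at B3LYP-D3/TZVP in the gas phase (above the separate reactants, each as the data set optimised it on its own), came out 0.4 kcal/mol too large, which counts as a hit.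

Next we set the two saddle points side by side. One note on the measure: the bond orders are of Wiberg's kind, in the IAO basis, at B3LYP-D3(BJ)/def2-SVP on the data set's geometries. The methyl group stands on C2. The bond to ask about next is C3-C2, the new bond at that atom, and the calculation finds that the share of its change in bond order that C3-C2 has made at the transition state of the hydrogen member, 65%, is larger than that at the transition state of the methyl member, 32%. The other bond at C2 is the one to N9, and here the share of its change in bond order that N9-C2 has made at the transition state of the hydrogen member, 22%, and the share of its change in bond order that C2-N9 has made at the transition state of the methyl member, 21%, are about the same. That leaves C4-N9, across the ring from the changed group: the share of its change in bond order that C4-N9 has made at the transition state of the methyl member, 64%, is larger than that at the transition state of the hydrogen member, 51%.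

Within each member there are further facts. For the hydrogen member, at the transition state of the hydrogen member, C3-C2 is further along than N9-C2, and at the transition state of the hydrogen member, C4-N9 is further along than N9-C2. For the methyl member, at the transition state of the methyl member, C4-N9 is further along than C2-N9. Averaged over the three bonds, the mean share of their change in bond order that the three forming and breaking bonds have made at the transition state of the methyl member, 39%, is smaller than that at the transition state of the hydrogen member, 46%. On position, the transition state of the hydrogen member is central, while the transition state of the methyl member is early. On how evenly the bonds change, the synchronicity at the transition state of the methyl member, 0.68, is smaller than that at the transition state of the hydrogen member, 0.74. For the two sides of the step the calculation finds that the reaction energy in electronic energy at B3LYP-D3/TZVP in the gas phase (between the molecules of the two sides, each as the data set optimised it on its own) for the hydrogen member, -10.3 kcal/mol, is lower than that for the methyl member, -7.0 kcal/mol.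

Which share of bond change goes with the barrier in this pair?

In this pair the lower barrier in electronic energy at B3LYP-D3/TZVP in the gas phase goes with the smaller share of its change in bond order that C4-N9 has made at the transition state.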